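The bonds to be made and broken, named by their atom labels, can be read from the reaction `FC(F)[C:8]#[N+:1][S-:6].[CH2:9]=[O:3]>>FC(F)[C:8]1=[N:1][S:6][O:3][CH2:9]1`. The step drawn here, read from left to right, is a 1,3-dipolar cycloaddition of a nitrile sulfide to a carbonyl group. This way round is one of two ways in which these two partners could add; calculation alone does not settle which way such partners take in an experiment. On the left stands the nitrile sulfide `FC(F)[C:8]#[N+:1][S-:6]`, in which C8 is triply bonded to N1, N1 carries a formal positive charge, and the terminal S6 carries a formal negative charge. Its partner is formaldehyde, `[CH2:9]=[O:3]`, with a double bond between C9 and O3. On the right stands one neutral molecule, `FC(F)[C:8]1=[N:1][S:6][O:3][CH2:9]1`, built on a five-membered ring. Among the reacting atoms, C8 bears the difluoromethyl group and C9 bears two hydrogens, while S6 and O3 have no substituent. No pair of atoms is parted: C9-O3 drops to a single bond, and C8-N1 is triple on the left and double on the right. The ring closes through two new bonds, C8-C9 between the two carbons and S6-O3 between sulfur and oxygen. All energies are electronic energies in the gas phase; each reaction energy is taken between the separate, relaxed molecules of the two sides; one set of geometries, optimised at B3LYP-D3(BJ)/def2-SVP, serves both levels. The reaction energy of this step is -27.3 kcal/mol at B3LYP-D3(BJ)/def2-SVP, -39.3 kcal/mol at ωB97M-V/def2-TZVP; that is a shift of -12.0 kcal/mol. In this class, with 63 steps counted, the same change of level shifts the reaction energy by -8.3 kcal/mol in the median, by -10.0 kcal/mol to -6.9 kcal/mol in eight of ten; not among those counted, this step lies under that span. Given a further step of the class, the reaction energy at ωB97M-V/def2-TZVP is estimated as the one at B3LYP-D3(BJ)/def2-SVP less 8.3 kcal/mol, usually to within 1.7 kcal/mol, as far as that span reaches from the median; what the margin covers is the shift's spread among the counted steps, not the error of either level. For this step the rule yields -27.3 kcal/mol less 8.3 kcal/mol, that is -35.6 kcal/mol; at ωB97M-V/def2-TZVP the calculation gives -39.3 kcal/mol, 3.7 kcal/mol away, outside the margin.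

How often such an estimate holds was counted on some computed cases of the class; for further cases it may hold less often.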